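`COC(=O)c1ccc([C:8]#[N+:3][CH-:4]/[CH:7]=[N:2]/C)cc1`

A: Take the groups on the chain in order. C8 carries the aryl ring with its ester group and is triply bonded to N3, which has a formal positive charge. C4, next to N3, has a formal negative charge and one hydrogen. C7 has one hydrogen, and N2 at the other end carries the methyl group.

B: Write the whole change out.

A: `COC(=O)c1ccc([C:8]#[N+:3][CH-:4]/[CH:7]=[N:2]/C)cc1>>COC(=O)c1ccc(-[c:8]2[n:2](C)[cH:7][cH:4][n:3]2)cc1`

B: What is that change called?

A: As drawn, from left to right, this step is a ring closure of a C-imidoyl nitrile ylide to an imidazole.

B: And what happens to the bonds?

A: C8 and N2 are the two ends of the chain, so C8-N2 forms and closes the ring. C4-C7 gains double-bond character, C8-N3 drops from a triple to a double bond and C7-N2 drops to a single bond.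

B: That much is read from the drawing. How high is the climb to the saddle point, and from which point is it counted? Does the number move with the level of theory? Does a continuum medium shift it?

A: Take the convention first: unless something else is named, an energy here is an electronic energy at ωB97M-V/def2-TZVP on geometries from B3LYP-D3(BJ)/def2-SVP in the gas phase and a barrier is counted from the reactant at its lowest located minimum. For this step the calculation gives a 0.9 kcal/mol barrier at ωB97M-V/def2-TZVP//B3LYP-D3(BJ)/def2-SVP in the gas phase, in electronic energy, above the reactant at its lowest located minimum.

B: One molecule reacts here, with no partners to separate. What does the count give if it starts from the minimum at the reactant end of the path?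

A: That start gives a 0.8 kcal/mol barrier at ωB97M-V/def2-TZVP//B3LYP-D3(BJ)/def2-SVP in the gas phase, in electronic energy, above the minimum at the reactant end of the path.

B: Now keep the geometries and change the level. What does each one give?

A: On the geometries optimised at B3LYP-D3(BJ)/def2-SVP, the saddle point's and those of the minima on both sides, the barrier in electronic energy above the reactant at its lowest located minimum in the gas phase comes to 1.4 kcal/mol at B3LYP-D3(BJ)/def2-SVP, 2.2 kcal/mol at M06-2X/def2-TZVP, 1.6 kcal/mol at PBE0-D3(BJ)/def2-TZVP, 1.1 kcal/mol at ωB97X-D/6-311+G(d,p) and 0.9 kcal/mol at ωB97M-V/def2-TZVP.

B: Set each against the geometry's own level. What is the shift for the first?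

A: With B3LYP-D3(BJ)/def2-SVP as the reference, M06-2X/def2-TZVP//B3LYP-D3(BJ)/def2-SVP moves the barrier, counted from the reactant at its lowest located minimum, by no more than 0.8 kcal/mol, in electronic energy in the gas phase: the two values count as about the same.

B: And the next one?

A: With B3LYP-D3(BJ)/def2-SVP as the reference, PBE0-D3(BJ)/def2-TZVP//B3LYP-D3(BJ)/def2-SVP moves the barrier, counted from the reactant at its lowest located minimum, by no more than 0.2 kcal/mol, in electronic energy in the gas phase: the two values count as about the same.

B: The last of the three?

A: With B3LYP-D3(BJ)/def2-SVP as the reference, ωB97X-D/6-311+G(d,p)//B3LYP-D3(BJ)/def2-SVP moves the barrier, counted from the reactant at its lowest located minimum, by no more than 0.3 kcal/mol, in electronic energy in the gas phase: the two values count as about the same.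

B: Now the medium. There are two continuum models and two solvents. What happens with the first solvent?

A: Going from the gas phase to a conductor-like polarizable continuum model of toluene at B3LYP-D3(BJ)/def2-SVP, in electronic energy, moves the barrier, counted from the reactant at its lowest located minimum, by 0.6 kcal/mol: the two values count as about the same. Going from the gas phase to the SMD (solvation model based on density) continuum model of toluene at B3LYP-D3(BJ)/def2-SVP, in electronic energy, moves the barrier, counted from the reactant at its lowest located minimum, by 0.6 kcal/mol: the two values count as about the same.

B: And with the second solvent?

A: Going from the gas phase to a conductor-like polarizable continuum model of acetonitrile at B3LYP-D3(BJ)/def2-SVP, in electronic energy, moves the barrier, counted from the reactant at its lowest located minimum, by 1.0 kcal/mol: the two values count as about the same. Going from the gas phase to the SMD (solvation model based on density) continuum model of acetonitrile at B3LYP-D3(BJ)/def2-SVP, in electronic energy, raises the barrier, counted from the reactant at its lowest located minimum, by 1.1 kcal/mol.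

B: Where does the step lead?

A: The step has a -67.5 kcal/mol reaction energy at ωB97M-V/def2-TZVP//B3LYP-D3(BJ)/def2-SVP in the gas phase, in electronic energy, between the minima at the two ends of the path. The same step shows a -58.3 kcal/mol reaction energy at B3LYP-D3(BJ)/def2-SVP in the gas phase, in electronic energy, between the minima at the two ends of the path.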